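Start with the bonds that have to be made and broken, and read their labels off the reaction as drawn: `C[S@@:9](=O)[O:5][CH2:1][C:6](C(F)F)=[CH2:4]>>C[S:9](=O)([CH2:4][C:6](C(F)F)=[CH2:1])=[O:5]`. As drawn, from left to right, this step is a [2,3] rearrangement of an allyl sulfinate to an allyl sulfone. What do you have to make and break? C4-S9 forms, and C1-O5 breaks. What are you starting from? An allyl sulfinate: S9 carries a methyl group, a doubly bonded oxygen and O5, and it is a stereocentre as drawn. O5 links S9 to the methylene carbon C1. C1 is joined to C6, and C6 bears a difluoromethyl group and the double bond to the methylene end C4. Which atoms does the new bond join? The terminal carbon C4 and the sulfur S9. At the saddle point the reacting atoms form a ring of five atoms. What is new in the product? S9 now bears C4 and two doubly bonded oxygens, and O5 is one of them: O5-S9 rises to a double bond. C4-C6 drops to a single bond, and C6-C1 rises to a double bond, which makes C1 the methylene end. On geometries from B3LYP-D3(BJ)/def2-SVP throughout: electronic energies in the gas phase, with barriers from the reactant at its lowest located minimum. 35.7 kcal/mol at M06-2X/def2-TZVP, 34.2 kcal/mol at ωB97M-V/def2-TZVP: this step's barrier moves by -1.5 kcal/mol between the two. The median move among 98 steps of its class computed alike is -1.5 kcal/mol; between -1.9 kcal/mol and -1.1 kcal/mol fall eight of ten moves: this step lies inside that span. What carries over to a next step computed alike is the barrier at M06-2X/def2-TZVP plus the class's median, with an allowance of 0.4 kcal/mol, as an estimate of the barrier at ωB97M-V/def2-TZVP: no fewer than eight of ten counted steps lay within the allowance. By themselves this step's two barriers differ by 1.5 kcal/mol; the class's median added gives a sum of 34.2 kcal/mol, 0.0 kcal/mol away: within the allowance. This step is one of the 98 steps counted.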